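`C[c:8]1[n:4][n:6](Cc2ccccc2)[c:9](=O)[o:1]1>>C[C:8]#[N+:4][N-:6]Cc1ccccc1.O=[C:9]=[O:1]`

`C[c:8]1[n:4][n:6](-c2ccc(Cl)cc2)[c:9](=O)[o:1]1>>C[C:8]#[N+:4][N-:6]c1ccc(Cl)cc1.O=[C:9]=[O:1]`

Read from left to right, both reactions drawn here are of one class: each is a loss of carbon dioxide from a 1,3,4-oxadiazol-2(3H)-one to a nitrile imine.

The benzyl member and the 4-chlorophenyl member share a five-membered ring of one oxygen, two nitrogens and two carbons, with a methyl group on one ring carbon and a carbonyl oxygen on the other. In each reactant the methyl group stands on C8, which is joined to O1 by a single bond and to N4 by a double bond. N4 is bonded to N6, N6 to C9, and C9, which carries the carbonyl oxygen, is bonded to O1. In both reactions two bonds break, C8-O1 and N6-C9, and no bond forms. C9-O1 rises to a double bond, and these two atoms and the carbonyl oxygen make up carbon dioxide. The other product is a nitrile imine, with a triple bond drawn for C8-N4, a positive formal charge on N4 and a negative one on N6. The one group that differs stands on N6, an atom of the breaking bond N6-C9, and stays there in the nitrile imine. In the benzyl member it is attached through its methylene carbon. In the 4-chlorophenyl member a ring carbon is attached directly to N6, with the chlorine para to that carbon.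

A barrier means, for both members, the height above the reactant at its lowest located minimum; which barrier is the lower is said only for gaps over 1.0 kcal/mol; the kind of energy and the medium stay the same throughout: electronic energy, in the gas phase; no structure is optimised anew for either level: the geometries are those of B3LYP-D3(BJ)/def2-SVP.

The barriers at B3LYP-D3(BJ)/def2-SVP are 53.3 kcal/mol for the benzyl member and 54.1 kcal/mol for the 4-chlorophenyl member; at 0.8 kcal/mol apart the two are too close to call.

For the benzyl member the barrier at ωB97M-V/def2-TZVP is 58.3 kcal/mol, for the 4-chlorophenyl member it is 59.8 kcal/mol; between the two lies a gap of 1.5 kcal/mol, the benzyl member being the lower.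

The change from B3LYP-D3(BJ)/def2-SVP to ωB97M-V/def2-TZVP moves the benzyl member's barrier by +5.0 kcal/mol and the 4-chlorophenyl member's by +5.7 kcal/mol; with its sign, as the 4-chlorophenyl member's barrier less the benzyl member's, the gap reads +0.8 kcal/mol and then +1.5 kcal/mol: a move of 0.7 kcal/mol.

Taking the counted pairs of the class together, 86 pairs of 41 reactions, a single barrier moves by a median of 5.6 kcal/mol, the gap of a pair by a median of 0.1 kcal/mol, signs left aside; eight of ten gaps keep within 0.8 kcal/mol; of the 29 pairs whose gap is called at B3LYP-D3(BJ)/def2-SVP, the order is kept at ωB97M-V/def2-TZVP by 28, turned round by none and too close to call for 1; the count holds this pair too.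

When a further pair of the class is taken up, the gap at B3LYP-D3(BJ)/def2-SVP carries over to ωB97M-V/def2-TZVP as it is, within 0.8 kcal/mol in eight cases of ten; a barrier by itself moves by 5.6 kcal/mol in the median, at least twice as far as a gap (0.1 kcal/mol); the 0.8 kcal/mol comes from the spread of the gaps' moves and holds nothing of the error of either level.

For this pair the gap's move is 0.7 kcal/mol: within the 0.8 kcal/mol of eight in ten; too close to call at B3LYP-D3(BJ)/def2-SVP, the pair's order is called at ωB97M-V/def2-TZVP: the benzyl member has the lower barrier.

How often such an estimate holds was counted on some computed cases of the class; for further cases it may hold less often.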